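Look at the step as drawn, `C[C@@:1]1([CH:8]=O)[CH:4]=[CH:2][CH:5]=[C:7]1c1ccccc1Cl>>C[C:1]1=[CH:4][CH:2]=[CH:5][C@:7]1(c1ccccc1Cl)[CH:8]=O`, and begin with what sits on the reacting atoms. What does C1 carry? It bears a methyl group and a formyl group, whose carbon is C8, and it has no hydrogen of its own. One of its ring neighbours, C4, carries a single hydrogen. Its other ring neighbour is C7, and what do you find there? C7 bears a chlorophenyl group, with the chlorine on the position of that benzene ring right beside the point of attachment, and C7 has no hydrogen either. The two remaining ring atoms, C2 and C5, each carry one hydrogen, and C8 carries one hydrogen and a doubly bonded oxygen. On the left, then, you have two ring double bonds, C2-C4 and C7-C5, and C1 is the one ring carbon with four single bonds. The ring of this molecule has five members, all carbon, and so does the ring of the product, `CC1=CC=C[C@@]1(C=O)c1ccccc1Cl`. As drawn, from left to right, this step is a [1,5]-sigmatropic shift of an acyl group around a cyclopentadiene ring.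

Now follow the bonds from left to right. Which bond is new? C8-C7 forms: the formyl carbon attaches to the ring carbon that bears the chlorophenyl group. Which bond goes? C8-C1 breaks, and the formyl group leaves the carbon that bears the methyl group. That makes one bond formed and one broken, both at C8, which keeps its hydrogen and its oxygen. What happens to the double bonds of the ring? C1-C4 rises to a double bond, and C5-C2 rises to a double bond. C7-C5 drops to a single bond, and C2-C4 drops to a single bond.

Now read the right-hand side the same way you read the left. C7 is now the ring carbon with four single bonds, and it holds the chlorophenyl group and the formyl group side by side. C1 keeps its methyl group, stands in the new ring double bond to C4, and remains the ring neighbour of C7. The stereocentre as drawn is C1 on the left and C7 on the right.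

A bond's progress is the share made of its change in Wiberg bond order from end to end of the path; the energies, electronic, in the gas phase, at B3LYP-D3(BJ)/def2-SVP, count from the minimum at the reactant end of the path. 13.9 kcal/mol up to the saddle point, +3.1 kcal/mol from end to end of the path. The saddle point in numbers: C8-C7 1.89 Å (bond order 0.43) and C8-C1 1.91 Å (bond order 0.41). 52%: so far, on the mean, the two forming and breaking bonds have come at the saddle point; over 97 steps of the class, computed alike, the median is 50%, and the middle eight tenths run from 48% to 52%: this step lies at the upper edge of that span, within a point of its end. Halved at the median of their reaction energies, -1.7 kcal/mol, these steps show a median of 49% at the saddle points of the half with the lower reaction energies and of 50% in the other half: within a point of each other: in this class the two halves do not part; this step is of the half with the higher reaction energies. Taken class by class, 116 classes computed alike: the classes' saddle points lie at a median of 27% in the third with the most downhill median reaction energies (-107.7 kcal/mol to -31.9 kcal/mol), 40% in the middle third, 51% in the third at the uphill end (-6.0 kcal/mol to +37.8 kcal/mol); this step's class, at -1.7 kcal/mol, belongs to the last third; for related steps textbooks know this direction, the more downhill the earlier the saddle point, as the Hammond postulate. A next step of this step's class has 2 points to allow for around the class's median: eight of ten or more of its steps keep within that.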